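Let's begin with the groups you can read off this reaction as drawn, on and next to the reacting atoms: `C/[C:7](O)=[C:5](/N)[CH:3](C)[OH:1]>>C[C:7](O)([OH:1])/[C:5](N)=[CH:3]/C`. The steps classed with this one are steps that start from one molecule, taken from two public data sets and computed anew; they share one pattern of bonds with it: a carbon-oxygen bond forms, a carbon-oxygen bond breaks, a carbon-carbon single bond becomes a double bond and a carbon-carbon double bond becomes a single bond. Of a structure only the changing bonds, and which of them have an atom in common, decide on membership; 10 non-hydrogen atoms is the largest member's size. What do you have on the left? One molecule, with a carbon-carbon double bond between C5 and C7. C7 carries a methyl group and a hydroxyl group, and C5 carries an amino group. Joined to C5 stands C3, which bears a hydrogen, a methyl group and the hydroxyl oxygen O1. The three carbons C3, C5 and C7 form a chain with C5 in the middle, and O1 sits at the C3 end of that chain. Which bonds change? C3-O1 breaks and C7-O1 forms, in the same step. And the carbon chain? C5-C7 drops to a single bond, and C3-C5 rises to a double bond. How many atoms take part? Four: O1, C3, C5 and C7, and at the saddle point they form a ring of four atoms. What is new in the product? C7 now bears two hydroxyl groups beside its methyl group, and C3, with its hydrogen and its methyl group, is now the far carbon of a double bond to C5. Both barriers count from the minimum at the reactant end of the path, at B3LYP-D3(BJ)/def2-SVP, with geometries and harmonic frequencies of that level, as an ideal gas at 298.15 K and 1 atm; in this class one molecule passes through the saddle point. Three terms lead from the electronic barrier to the free energy of activation: zero-point energy, thermal enthalpy, and minus the temperature times the entropy, each as a change. In electronic energy the barrier is 57.5 kcal/mol, in free energy 54.6 kcal/mol: this step's correction comes to -2.9 kcal/mol. The entropy term alone comes to -0.4 kcal/mol: a single molecule keeps its translation and nearly all its rotation on the way to the saddle point. 284 of this class's steps give a median correction of -2.2 kcal/mol; their middle four fifths span -3.3 kcal/mol to -0.7 kcal/mol; the step told here lies inside that range. With 2.2 kcal/mol taken off, the electronic barrier met the barrier in free energy within 1.5 kcal/mol in at least four of five counted steps; the same serves for a further step of the class. 57.5 kcal/mol less 2.2 kcal/mol leaves 55.3 kcal/mol; computed: 54.6 kcal/mol; the gap, 0.7 kcal/mol, lies inside the margin.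

How often such an estimate holds was counted on some computed cases of the class; for further cases it may hold less often.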